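I start with the drawing: `C[CH:4]=[N+:9]=[N-:6].C[C:3](C1CCC1)=[CH2:2]>>C[C@H:4]1[N:9]=[N:6][CH2:2][C@:3]1(C)C1CCC1`. C4 carries a methyl group and one hydrogen, and it is the carbon end of the diazo unit. N9 sits in the middle of that unit and N6 at its far end. C3 carries a methyl group and a cyclobutyl ring. C2 is a bare methylene end. Two bonds must form: C4-C3 and N6-C2. The new ring has five atoms. C3-C2 drops to a single bond. C4-N9 drops to a single bond.

The step drawn here, read from left to right, is a 1,3-dipolar cycloaddition of a diazo compound to an alkene.

Before any number, I retell the blind forecast. The forecaster reasoned that the methyl group on C4 would raise the filled frontier orbital of the dipole. It reasoned that the methyl and cyclobutyl groups would leave the alkene unactivated. The forecaster thought the quaternary centre at C3 would push the barrier upward. The forecaster expected an exothermic step, since two pi bonds would give way to two sigma bonds.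

Now I need a number. What follows is electronic energy at ωB97M-V/def2-TZVP on geometries from B3LYP-D3(BJ)/def2-SVP in the gas phase, with each barrier counted from the separated molecules, wherever nothing else is named. The calculation gives a 17.7 kcal/mol barrier at ωB97M-V/def2-TZVP//B3LYP-D3(BJ)/def2-SVP in the gas phase, in electronic energy, above the separated molecules. On this climb, the blind forecast of 21.0 kcal/mol for the barrier in electronic energy above the separated molecules at ωB97M-V/def2-TZVP//B3LYP-D3(BJ)/def2-SVP in the gas phase turned out 3.3 kcal/mol too high.

I go through the kinds of energy one at a time. With zero-point energy included, I have a 19.3 kcal/mol barrier at ωB97M-V/def2-TZVP//B3LYP-D3(BJ)/def2-SVP in the gas phase, in electronic energy with zero-point energy, above the separated molecules. The enthalpy of activation is the heat content of the saddle point minus that of the separated molecules. Enthalpy gives an 18.4 kcal/mol barrier at ωB97M-V/def2-TZVP//B3LYP-D3(BJ)/def2-SVP in the gas phase, in enthalpy, above the separated molecules. Free energy brings a 32.4 kcal/mol barrier at ωB97M-V/def2-TZVP//B3LYP-D3(BJ)/def2-SVP in the gas phase, in free energy (harmonic, 1 atm), above the separated molecules. Low modes after Grimme bring a 32.8 kcal/mol barrier at ωB97M-V/def2-TZVP//B3LYP-D3(BJ)/def2-SVP in the gas phase, in free energy (low modes after Grimme, 1 atm), above the separated molecules. Changing the standard state brings a 30.5 kcal/mol barrier at ωB97M-V/def2-TZVP//B3LYP-D3(BJ)/def2-SVP in the gas phase, in free energy (harmonic, 1 M), above the separated molecules. Low modes after Grimme once again, and I reach a 30.9 kcal/mol barrier at ωB97M-V/def2-TZVP//B3LYP-D3(BJ)/def2-SVP in the gas phase, in free energy (low modes after Grimme, 1 M), above the separated molecules.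

Now I keep the geometries and swap the method. Keeping the structures of the saddle point and of the minima on both sides as B3LYP-D3(BJ)/def2-SVP gave them, the barrier in electronic energy above the separated molecules in the gas phase is 13.9 kcal/mol at B3LYP-D3(BJ)/def2-SVP, 15.5 kcal/mol at M06-2X/6-31G(d), 19.3 kcal/mol at M06-2X/def2-TZVP, 17.2 kcal/mol at ωB97X-D/6-311+G(d,p) and 17.7 kcal/mol at ωB97M-V/def2-TZVP. I take the shifts one by one. Set against B3LYP-D3(BJ)/def2-SVP, M06-2X/6-31G(d)//B3LYP-D3(BJ)/def2-SVP raises the barrier, counted from the separated molecules, by 1.6 kcal/mol; both barriers are in electronic energy in the gas phase. Next, set against B3LYP-D3(BJ)/def2-SVP, M06-2X/def2-TZVP//B3LYP-D3(BJ)/def2-SVP raises the barrier, counted from the separated molecules, by 5.4 kcal/mol; both barriers are in electronic energy in the gas phase. Then, set against B3LYP-D3(BJ)/def2-SVP, ωB97X-D/6-311+G(d,p)//B3LYP-D3(BJ)/def2-SVP raises the barrier, counted from the separated molecules, by 3.3 kcal/mol; both barriers are in electronic energy in the gas phase.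

Solvent comes last. At B3LYP-D3(BJ)/def2-SVP, in electronic energy, a conductor-like polarizable continuum model of acetonitrile in place of the gas phase moves the barrier, counted from the separated molecules, by 0.8 kcal/mol: the two values count as about the same. At B3LYP-D3(BJ)/def2-SVP, in electronic energy, the SMD (solvation model based on density) continuum model of acetonitrile in place of the gas phase moves the barrier, counted from the separated molecules, by 0.4 kcal/mol: the two values count as about the same. At B3LYP-D3(BJ)/def2-SVP, in electronic energy, a conductor-like polarizable continuum model of toluene in place of the gas phase moves the barrier, counted from the separated molecules, by 0.5 kcal/mol: the two values count as about the same. At B3LYP-D3(BJ)/def2-SVP, in electronic energy, the SMD (solvation model based on density) continuum model of toluene in place of the gas phase moves the barrier, counted from the separated molecules, by 0.6 kcal/mol: the two values count as about the same.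

Where does the step lead? The calculation lands on a reaction energy of -34.9 kcal/mol at ωB97M-V/def2-TZVP//B3LYP-D3(BJ)/def2-SVP in the gas phase, in electronic energy, between the minima at the two ends of the path. I also note a reaction energy of -27.3 kcal/mol at B3LYP-D3(BJ)/def2-SVP in the gas phase, in electronic energy, between the minima at the two ends of the path. The step delivers a reaction energy of -38.9 kcal/mol at ωB97M-V/def2-TZVP//B3LYP-D3(BJ)/def2-SVP in the gas phase, in electronic energy, between the separate, relaxed molecules of the two sides. The blind forecast of -36.0 kcal/mol for the reaction energy in electronic energy between the separate, relaxed molecules of the two sides at ωB97M-V/def2-TZVP//B3LYP-D3(BJ)/def2-SVP in the gas phase turned out 2.9 kcal/mol too high.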